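`COC(=O)C[N+:7](=[CH2:8])[O-:9].CN(C)/[CH:1]=[CH:2]/C#N`

The ring to keep in view has five atoms, C8, N7 and O9 from the nitrone and C1 and C2 from the alkene, and the whole step reads `COC(=O)C[N+:7](=[CH2:8])[O-:9].CN(C)/[CH:1]=[CH:2]/C#N>>COC(=O)C[N:7]1[CH2:8][C@@H:1](N(C)C)[C@H:2](C#N)[O:9]1`. As drawn, from left to right, this step is a 1,3-dipolar cycloaddition of a nitrone to an alkene.

Reading the drawing: C8 is the methylene end of the nitrone, and it bonds to C1, the alkene carbon carrying the dimethylamino group. O9 bonds to C2, the alkene carbon carrying the cyano group. So two bonds form, C8-C1 and O9-C2. C8-N7 drops to a single bond. C1-C2 drops to a single bond. The side chain with the ester group stays on N7, and in the product N7 and O9 are still joined, now as neighbours in the new ring. The transition state of this path is endo, with the cyano group as the reference group.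

Note to self: one saddle point can carry several barrier numbers, all correct, so always write down what a number is. How high does this saddle point stand? How far does that number move between levels of theory, with the geometries held fixed? What happens to it inside a continuum? And where does the path end?

Convention for these notes: what follows is electronic energy at ωB97M-V/def2-TZVP on geometries from B3LYP-D3(BJ)/def2-SVP in the gas phase, with each barrier counted from the separated molecules, wherever nothing else is named. The endo saddle point has a barrier that comes to 18.8 kcal/mol above the separated molecules, in electronic energy at ωB97M-V/def2-TZVP//B3LYP-D3(BJ)/def2-SVP in the gas phase.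

Now the same geometries under the other levels. Side by side, with the saddle point and the minima on both sides kept as optimised at B3LYP-D3(BJ)/def2-SVP, the barrier in electronic energy above the separated molecules in the gas phase comes to 11.9 kcal/mol at B3LYP-D3(BJ)/def2-SVP, 21.6 kcal/mol at B3LYP/6-31G(d), 10.7 kcal/mol at B3LYP-D3(BJ)/6-31G(d), 17.3 kcal/mol at M06-2X/6-311+G(d,p) and 18.8 kcal/mol at ωB97M-V/def2-TZVP.

Next come the shifts, each against the level that supplied the geometries. Taking the dispersion term away and changing the basis together, going from B3LYP-D3(BJ)/def2-SVP to B3LYP/6-31G(d)//B3LYP-D3(BJ)/def2-SVP, in electronic energy in the gas phase, raises the barrier, counted from the separated molecules, by 9.7 kcal/mol. Keeping that term and changing the basis alone, going from B3LYP-D3(BJ)/def2-SVP to B3LYP-D3(BJ)/6-31G(d)//B3LYP-D3(BJ)/def2-SVP, in electronic energy in the gas phase, lowers the barrier, counted from the separated molecules, by 1.2 kcal/mol. For the change of functional and basis, going from B3LYP-D3(BJ)/def2-SVP to M06-2X/6-311+G(d,p)//B3LYP-D3(BJ)/def2-SVP, in electronic energy in the gas phase, raises the barrier, counted from the separated molecules, by 5.4 kcal/mol.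

Last, the medium, with two solvents and two continuum models for each. The barrier, counted from the separated molecules, rises by 8.4 kcal/mol on the way from the gas phase into a conductor-like polarizable continuum model of acetonitrile, at B3LYP-D3(BJ)/def2-SVP, in electronic energy. With the second model of that solvent, the barrier, counted from the separated molecules, rises by 7.9 kcal/mol on the way from the gas phase into the SMD (solvation model based on density) continuum model of acetonitrile, at B3LYP-D3(BJ)/def2-SVP, in electronic energy. Turning to the other solvent, the barrier, counted from the separated molecules, rises by 4.5 kcal/mol on the way from the gas phase into a conductor-like polarizable continuum model of toluene, at B3LYP-D3(BJ)/def2-SVP, in electronic energy. With its second model, the barrier, counted from the separated molecules, rises by 4.9 kcal/mol on the way from the gas phase into the SMD (solvation model based on density) continuum model of toluene, at B3LYP-D3(BJ)/def2-SVP, in electronic energy.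

That leaves the end of the path, the closed ring. The step has a reaction energy that comes to -3.1 kcal/mol between the minima at the two ends of the path, in electronic energy at B3LYP-D3(BJ)/def2-SVP in the gas phase. It also has a reaction energy that comes to -12.1 kcal/mol between the minima at the two ends of the path, in electronic energy at ωB97M-V/def2-TZVP//B3LYP-D3(BJ)/def2-SVP in the gas phase.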